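The reactant `CCC(=O)/[CH:9]=[CH:8]/[CH:6]=[CH:2]/COC[CH:4]=[CH2:3]` carries an ethyl ketone group on C9, and a tether of methylene, oxygen and methylene runs from C2 to C4; the product as drawn is `CCC(=O)[C@@H:9]1[CH2:3][C@H:4]2COC[C@@H:2]2[CH:6]=[CH:8]1`. As drawn, from left to right, this step is an intramolecular Diels-Alder reaction. Four carbons in a row, C9, C8, C6 and C2, make up the diene: C8-C9 and C2-C6 are its double bonds, both drawn trans, and C6-C8 is the single bond between them. Besides the ketone carbonyl carbon, C9 bears one hydrogen. C8 and C6 bear one hydrogen each, and C2 bears one hydrogen and a methylene of the tether. The double bond C4-C3 stands at the other end of the tether as a terminal vinyl group: C4 bears one hydrogen and the tether's other methylene, and C3 is a methylene end with two hydrogens. The carbon-oxygen double bond of the ketone is drawn unchanged on both sides. Two bonds form, C2-C4 and C9-C3. C4-C3 drops to a single bond, as do C8-C9 and C2-C6, and C6-C8 rises to a double bond. The transition state of the step is trans in shape, with the ketone carbonyl group s-cis to the double bond C8-C9. New in the product are a six-membered carbocycle through C9, C3, C4, C2, C6 and C8, which holds the double bond C6-C8, and a five-membered ring of C2, C4, the two methylenes and the oxygen, fused to the carbocycle along C2-C4. C9 is now a ring carbon bearing the ketone group and one hydrogen, C3 is a ring methylene, and C2 and C4 are ring-fusion carbons with one hydrogen each. Gas phase, electronic energies, barriers from the reactant at its lowest located minimum; the geometries come from B3LYP-D3(BJ)/def2-SVP. +4.1 kcal/mol: by so much this step's barrier moves from B3LYP-D3(BJ)/def2-SVP, 23.2 kcal/mol, to ωB97M-V/def2-TZVP, 27.3 kcal/mol. Eight of ten of the 329 steps of its class computed alike show a move between +4.1 kcal/mol and +6.1 kcal/mol, with a median of +5.0 kcal/mol: this step lies at the lower edge of that span. Add the class's median to a barrier at B3LYP-D3(BJ)/def2-SVP: in eight of ten or more of these steps the sum lay within 1.1 kcal/mol of the barrier at ωB97M-V/def2-TZVP; on a next step of the class allow for as much. Tried on this step: 28.2 kcal/mol expected, 27.3 kcal/mol found at ωB97M-V/def2-TZVP: off by 0.9 kcal/mol, inside the allowance.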